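`COC(=O)c1cc[c:4]([O:2]/[CH:5]=[N:3]/C)nc1`

C4-N3 has to form and C4-O2 has to break in the step `COC(=O)c1cc[c:4]([O:2]/[CH:5]=[N:3]/C)nc1>>COC(=O)c1cc[c:4]([N:3](C)[CH:5]=[O:2])nc1`. The step drawn here, read from left to right, is a Chapman rearrangement.

The reactant is a pyridine with a methyl ester group on one ring carbon. Directly across the ring from that carbon stands C4, which is bonded to the ring nitrogen on one side and to a ring carbon bearing a hydrogen on the other. Its third partner is O2, an oxygen that links C4 to C5. C5 is a carbon with one hydrogen, and it is doubly bonded to N3, a nitrogen that carries a methyl group. The product is a formamide of the same pyridine. C4-N3 forms between the ring carbon and that nitrogen, and C4-O2 breaks. O2-C5 rises to a double bond, and O2 becomes the carbonyl oxygen of the formyl group, with C5 as its one bonded partner. C5-N3 drops to a single bond. In the product, N3 bears three carbons, namely C4, C5 and the methyl carbon, and C5 bears O2, N3 and its hydrogen.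

One set of geometries, optimised at B3LYP-D3(BJ)/def2-SVP, serves both levels; the energies are electronic, in the gas phase; each reaction energy is taken between the reactant and the product, each at its lowest located minimum. For this step the calculation gives a reaction energy of -22.9 kcal/mol at B3LYP/def2-SVP and of -24.5 kcal/mol at B3LYP-D3(BJ)/def2-SVP: a shift of -1.6 kcal/mol. For this class (151 counted steps), the shift has its median at -2.4 kcal/mol; -3.4 kcal/mol to -1.7 kcal/mol holds eight of ten; among those counted, this step lies over that span. Given a further step of the class, the reaction energy at B3LYP-D3(BJ)/def2-SVP is estimated as the one at B3LYP/def2-SVP less 2.4 kcal/mol, give or take 1.0 kcal/mol, that span's farthest reach from its median; such a margin covers the move from one level to the other and says nothing of the error left at the second. Worked on this step, -22.9 kcal/mol less 2.4 kcal/mol makes -25.3 kcal/mol; the value computed at B3LYP-D3(BJ)/def2-SVP is -24.5 kcal/mol; the two values lie 0.8 kcal/mol apart, inside the margin; a step beyond the span's end nearer the median can still lie inside the margin, which is the span's longer side.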